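Let us put on the board what the forecaster could see, and what not. It had the two drawn structures, the list of bonds that change, the level, the medium and the question. It had no number from any calculation. The reactant is `C[CH2:9][N+:3](=C(N)N)[O-:8]` and the product is `C[CH2:9][O:8][N:3]=C(N)N`. As drawn, the ethyl group hangs by its methylene carbon C9 on N3, which carries a formal positive charge, and next to N3 sits O8 with a formal negative charge. In the product the same carbon is bonded to O8, and both formal charges are gone. The C9-N3 bond breaks and the C9-O8 bond forms. The link between N3 and O8 is drawn on both sides of the arrow, and the double bond from N3 to the carbon bearing the two amino groups is too.

From these drawings the forecaster pictured C9 bridging N3 and O8 at the saddle point, in a tight arrangement of three atoms. It reasoned that the migrating carbon would have to take on a flattened, cation-like shape while both heteroatoms keep it at a stretched distance. The forecaster thought that orbital overlap across the link between N3 and O8 would be poor, and that a migration of this kind should therefore be costly. The forecaster argued that the two amino groups would push electron density toward N3, so that they should do nothing much to ease the departure of the carbon. From all this it guessed its barrier. On the distances, the forecaster expected the new bond to oxygen to be somewhat the shorter of the two partial bonds, since oxygen was thought to be the smaller atom. On the look of the saddle point, the forecaster reasoned that the bridged geometry would force both partial bonds to be stretched alike, and it guessed a central transition state.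

Now we walk through the calculation, geometry ahead of energy. We start where the carbon starts, and the optimised structure has a C9-N3 distance of 1.46 Å at the reactant end of the path. At the top of the path we find a C9-N3 distance of 1.83 Å at the transition state. For this bond, the forecast of 2.08 Å for C9-N3 is 0.25 Å longer than the calculated value. Turning to the oxygen side, the saddle point shows a C9-O8 distance of 1.88 Å, and beyond it the path ends with a C9-O8 distance of 1.42 Å at the product end of the path. The blind forecast of 2.00 Å for C9-O8 at the transition state is 0.12 Å longer than the calculated value and counts as a hit.

How far have the two bonds come at that point? A word on conventions: the charges are IAO charges and the bond orders are of Wiberg's kind, in the IAO basis, at B3LYP-D3(BJ)/def2-SVP. By that count, C9-N3 has covered 52% of the way to its product bond order at the transition state, and C9-O8 has covered 37% of the way to its product bond order. Over the pair, the two forming and breaking bonds have made 45% of their change in bond order on average. As to where the saddle point lies, the blind forecast that the transition state would be central holds: the transition state is central.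

What remains is the height of the climb. Throughout, energies are given in electronic energy at ωB97M-V/def2-TZVP//B3LYP-D3(BJ)/def2-SVP in the gas phase, unless something else is named, and a barrier is counted from the minimum at the reactant end of the path. The end point of the path gives a -10.8 kcal/mol reaction energy in electronic energy between the minima at the two ends of the path at ωB97M-V/def2-TZVP//B3LYP-D3(BJ)/def2-SVP in the gas phase. For the climb itself the calculation finds a barrier in electronic energy above the minimum at the reactant end of the path at ωB97M-V/def2-TZVP//B3LYP-D3(BJ)/def2-SVP in the gas phase that comes to 63.6 kcal/mol. Against that number, the blind forecast of 45.0 kcal/mol for the barrier in electronic energy above the minimum at the reactant end of the path at ωB97M-V/def2-TZVP//B3LYP-D3(BJ)/def2-SVP in the gas phase lies 18.6 kcal/mol under the calculated value.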